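`COC(=O)[C:8]#[N+:2][N-:1]C.CC(C)[C:9]#[C:3]C`

I start with the groups. The ester group sits on C8. A methyl group sits on N1, and N2 stands between those two atoms, with a formal plus charge on N2 and a formal minus charge on N1. A triple bond links C8 to N2. In the other partner a triple bond links C9 to C3. C9 carries an isopropyl group, and C3 carries a methyl group. I write the step out: `COC(=O)[C:8]#[N+:2][N-:1]C.CC(C)[C:9]#[C:3]C>>COC(=O)[c:8]1[n:2][n:1](C)[c:3](C)[c:9]1C(C)C`.

The step drawn here, read from left to right, is a 1,3-dipolar cycloaddition of a nitrile imine to an alkyne.

Two bonds must form: C8-C9 and N1-C3. I count five atoms in the new ring of the product, `COC(=O)[c:8]1[n:2][n:1](C)[c:3](C)[c:9]1C(C)C`. Now the expectations from the structures alone. The forecaster reasoned that the new ring should pay back a great deal of energy. It expected two pi bonds to become two sigma bonds and a charge-separated dipole to be released. The forecaster thought the ester group on C8 would make that end electrophilic. It judged the dialkyl alkyne a moderately good electronic match. It expected the isopropyl group on C9 and the methyl group on C3 to cost something on approach. The forecaster concluded that these pulls should balance in the barrier.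

Time for a number. The setting, unless another is named: electronic energy, ωB97M-V/def2-TZVP//B3LYP-D3(BJ)/def2-SVP, the gas phase, with a barrier measured from the separated molecules. The calculation gives a 9.5 kcal/mol barrier above the separated molecules, in electronic energy at ωB97M-V/def2-TZVP//B3LYP-D3(BJ)/def2-SVP in the gas phase. For this climb, the blind forecast of 13.0 kcal/mol for the barrier in electronic energy above the separated molecules at ωB97M-V/def2-TZVP//B3LYP-D3(BJ)/def2-SVP in the gas phase proved 3.5 kcal/mol too high.

I commit to that value and change the kind of energy, one move at a time. The first move brings a 10.3 kcal/mol barrier above the separated molecules, in electronic energy with zero-point energy at ωB97M-V/def2-TZVP//B3LYP-D3(BJ)/def2-SVP in the gas phase. Enthalpy is the next stop. The enthalpy of activation is the heat content of the saddle point minus that of the separated molecules, with vibrational and thermal terms counted in. Here I get a 9.9 kcal/mol barrier above the separated molecules, in enthalpy at ωB97M-V/def2-TZVP//B3LYP-D3(BJ)/def2-SVP in the gas phase. The following move gives a 24.5 kcal/mol barrier above the separated molecules, in free energy (harmonic, 1 atm) at ωB97M-V/def2-TZVP//B3LYP-D3(BJ)/def2-SVP in the gas phase. The low modes and the standard state are the last two switches, and with both I write down a 22.7 kcal/mol barrier above the separated molecules, in free energy (low modes after Grimme, 1 M) at ωB97M-V/def2-TZVP//B3LYP-D3(BJ)/def2-SVP in the gas phase.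

Now I freeze the geometries and swap the level. With the saddle point and the minima on both sides kept as optimised at B3LYP-D3(BJ)/def2-SVP, the barrier in electronic energy above the separated molecules in the gas phase comes to 5.2 kcal/mol at B3LYP-D3(BJ)/def2-SVP, 12.4 kcal/mol at B3LYP/6-31G(d), 3.8 kcal/mol at B3LYP-D3(BJ)/6-31G(d), 8.4 kcal/mol at PBE0-D3(BJ)/def2-TZVP and 9.5 kcal/mol at ωB97M-V/def2-TZVP.

Solvent comes last. I start with acetonitrile. Going from the gas phase to the SMD (solvation model based on density) continuum model of acetonitrile at B3LYP-D3(BJ)/def2-SVP, in electronic energy, raises the barrier, counted from the separated molecules, by 2.6 kcal/mol. I turn to toluene. Going from the gas phase to the SMD (solvation model based on density) continuum model of toluene at B3LYP-D3(BJ)/def2-SVP, in electronic energy, raises the barrier, counted from the separated molecules, by 2.0 kcal/mol.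

Where does the step lead? The path ends with a -108.4 kcal/mol reaction energy between the minima at the two ends of the path, in electronic energy at ωB97M-V/def2-TZVP//B3LYP-D3(BJ)/def2-SVP in the gas phase. The blind forecast of -82.0 kcal/mol for the reaction energy in electronic energy between the separate, relaxed molecules of the two sides at ωB97M-V/def2-TZVP//B3LYP-D3(BJ)/def2-SVP in the gas phase proved 31.0 kcal/mol too high.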